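The sulfide `C[S:3]CC1OCCO1` has its sulfur, S3, bonded to a methyl group and to a methylene group, and that methylene leads to a five-membered ring with two oxygen atoms. Its partner, methyl bromide `[CH3:5][Br:8]`, has a methyl carbon, C5, bonded to bromine, Br8. Written out with its labels, the step is `C[S:3]CC1OCCO1.[CH3:5][Br:8]>>C[S@@+:3](CC1OCCO1)[CH3:5].[Br-:8]`. As drawn, from left to right, this step is a bimolecular alkylation of a sulfide by an alkyl halide to a sulfonium salt. S3-C5 forms and C5-Br8 breaks; S3 carries a formal positive charge on the right-hand side, and Br8 stands there as bromide.

From these structures one would expect the sulfur to attack C5 from the side opposite Br8. The forecaster reasoned that the soft lone pair of sulfur would suit the polarizable carbon-bromine bond. The forecaster expected the two ring oxygens to pull electron density from sulfur and to add a small amount to the barrier. The forecaster argued that the passage from a neutral pair to an ion pair would make charge development the controlling feature and would place the transition state at the centre. The forecaster pictured the two bonds changing in one tightly coupled stage. It thought that the carbon-bromine bond would run ahead of the sulfur-carbon bond because the leaving bond would be long and weak while the sulfur would approach gradually.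

Turning to the calculation, energies are given in electronic energy at B3LYP-D3(BJ)/ma-def2-SVP (with p functions on hydrogen) in a conductor-like polarizable continuum model of acetonitrile, unless something else is named, and a barrier is counted from the complex of the two partners; the geometries were optimised in that medium too. For the changing bonds, the bond orders are of Wiberg's kind, in the IAO basis.

The atoms to watch are S3, C5 and Br8, with C5 bonded to the sulfur on one side and to the bromine on the other. 3% into the stretch of the path in which the bonds change, the electronic energy at B3LYP-D3(BJ)/ma-def2-SVP (with p functions on hydrogen) in a conductor-like polarizable continuum model of acetonitrile stands at 4.3 kcal/mol above the complex of the two partners; S3-C5 is 2.92 Å long (bond order 0.05), C5-Br8 is 2.02 Å long (0.93).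

In how many stages do the bonds change? The blind forecast that the path would run in one stage holds: along the path the bonds change in one stage.

Where does the transition state lie? The transition state lies at 50% of the stretch of the path in which the bonds change. The blind forecast that the transition state would be central holds: the two forming and breaking bonds have made 47% of their change in bond order at the transition state, on average: by that measure (under 40% early, over 60% late) it is central; where it lies on the way, in per cent of the stretch, is another measure.

How do S3-C5 and C5-Br8 stand at that place? 50% into the stretch of the path in which the bonds change, the electronic energy at B3LYP-D3(BJ)/ma-def2-SVP (with p functions on hydrogen) in a conductor-like polarizable continuum model of acetonitrile stands at 15.0 kcal/mol above the complex of the two partners; S3-C5 is 2.42 Å long (bond order 0.42), C5-Br8 is 2.48 Å long (0.48).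

The next question is the height of this saddle point. The calculation assigns it a barrier in electronic energy above the complex of the two partners at ωB97M-V/def2-TZVP//B3LYP-D3(BJ)/ma-def2-SVP (with p functions on hydrogen) in a conductor-like polarizable continuum model of acetonitrile that comes to 20.6 kcal/mol. The path's own profile carries a barrier in electronic energy above the complex of the two partners at B3LYP-D3(BJ)/ma-def2-SVP (with p functions on hydrogen) in a conductor-like polarizable continuum model of acetonitrile that comes to 15.0 kcal/mol. The blind forecast of 20.0 kcal/mol for the barrier in electronic energy above the complex of the two partners at B3LYP-D3(BJ)/ma-def2-SVP (with p functions on hydrogen) in a conductor-like polarizable continuum model of acetonitrile was 5.0 kcal/mol too high.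

Do the two bonds change together or one after the other? S3-C5 is half changed at 55% of the stretch of the path in which the bonds change; C5-Br8 is half changed at 48% of that stretch. On the sequence, the blind forecast that C5-Br8 would change before S3-C5 along the path has the numbers leaning in its favour: they put C5-Br8 ahead, though not by enough on every measure for a firm call.

The view now returns to S3-C5 and C5-Br8 on the far side of the saddle point. 97% into the stretch of the path in which the bonds change, the electronic energy at B3LYP-D3(BJ)/ma-def2-SVP (with p functions on hydrogen) in a conductor-like polarizable continuum model of acetonitrile stands at 0.0 kcal/mol above the complex of the two partners; S3-C5 is 1.91 Å long (bond order 0.91), C5-Br8 is 2.93 Å long (0.06). At 97% of that stretch the path is not yet at its end: the energy there lies 7.6 kcal/mol above the minimum at the product end of the path. The step has a reaction energy of -7.6 kcal/mol in electronic energy between the minima at the two ends of the path at B3LYP-D3(BJ)/ma-def2-SVP (with p functions on hydrogen) in a conductor-like polarizable continuum model of acetonitrile.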